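`[H]/N=[C:6](/N/[C:1](N)=[CH:2]\O)[NH2:7]`

Two bonds to make, C6-C1 and N7-C2, and one to break, C6-N7, in this step: `[H]/N=[C:6](/N/[C:1](N)=[CH:2]\O)[NH2:7]>>[H]/N=[C:6]1/N[C@@:1]1(N)[C@@H:2](O)[NH2:7]`. The steps classed with this one are steps that start from one molecule, taken from two public data sets and computed anew; they share one pattern of bonds with it: a carbon-carbon bond forms, a carbon-nitrogen bond forms, a carbon-nitrogen bond breaks and a carbon-carbon double bond becomes a single bond. In the steps of one class the same bonds change and the same ones share an atom; the members have at most 10 non-hydrogen atoms. The reactant is a single open chain with a guanidine unit at one end and an enol at the other. C6 is the guanidine carbon. It carries an imine nitrogen with its hydrogen, the amino nitrogen N7, and a third nitrogen that links it to C1. C1 bears an amino group beside that linking nitrogen and has a double bond to C2, and C2 bears a hydroxyl group and one hydrogen. In the step N7 trades C6 for C2 as its carbon partner, C6 gains C1 as a neighbour, and C1-C2 drops to a single bond. New in the product is a ring of three atoms: C6, C1 and the linking nitrogen. C6 now bears the imine nitrogen, the linking nitrogen and C1. C1 bears C6, the linking nitrogen, its amino group and C2. C2 bears C1, the hydroxyl group, one hydrogen and N7, which is now an amino group on that carbon. Both barriers are electronic energies in the gas phase, counted from the minimum at the reactant end of the path, on geometries from B3LYP-D3(BJ)/def2-SVP. At M06-2X/def2-TZVP this step's barrier is 82.8 kcal/mol, at ωB97M-V/def2-TZVP 81.9 kcal/mol: a move by -0.9 kcal/mol. That move has a median of -1.1 kcal/mol in its class (182 steps computed alike) and runs from -2.2 kcal/mol to -0.2 kcal/mol in eight of ten: this step lies inside that span. For a next step computed alike expect the barrier at ωB97M-V/def2-TZVP within 1.1 kcal/mol of its barrier at M06-2X/def2-TZVP plus the class's median: eight of ten or more of the counted steps lay inside. Taken as it is, this step's barrier at M06-2X/def2-TZVP misses the one at ωB97M-V/def2-TZVP by 0.9 kcal/mol; the sum with the median, 81.7 kcal/mol, is 0.2 kcal/mol off, within the allowance. This step belongs to the 182 steps counted.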